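`O=[C:4]1[C@H:7]2[CH:9]=[C:5](C(F)(F)F)[C@@H:6]([O:11]1)[C:1](c1ccco1)=[CH:2]2>>O=[C:4]=[O:11].FC(F)(F)[c:5]1[cH:9][cH:7][cH:2][c:1](-c2ccco2)[cH:6]1`

`O=[C:4]1[C@H:7]2[CH:9]=[C:5](C(F)(F)F)[C@@H:6]([O:11]1)[C:1](c1ccccn1)=[CH:2]2>>O=[C:4]=[O:11].FC(F)(F)[c:5]1[cH:9][cH:7][cH:2][c:1](-c2ccccn2)[cH:6]1`

Taken from left to right as drawn, the one reaction is a retro-Diels-Alder loss of carbon dioxide from the bicyclic adduct of a 2-pyrone and an alkyne and so is the other.

The single change between the two structures is the group on C1: a 2-furyl group in the 2-furyl member, a 2-pyridyl group in the 2-pyridyl member. The left-hand side of each reaction is one bicyclic molecule in which the bridgehead atoms C6 and C7 are joined by three bridges of two atoms each: C4 and O11, with a carbonyl oxygen on C4; C5 and C9, doubly bonded, with the trifluoromethyl group on C5; and C1 and C2, doubly bonded. The right-hand side is two molecules: carbon dioxide, made up of C4, O11 and the carbonyl oxygen, and a benzene ring of the atoms C1, C2, C7, C9, C5 and C6. In both reactions C7-C4 and C6-O11 break, and O11-C4 rises to a double bond. C9-C5 and C2-C1, drawn double on the left-hand side, and C7-C9, C7-C2, C5-C6 and C6-C1, drawn single there, are bonds of the benzene ring on the right-hand side. The changed group is bonded to C1 on both sides. On the left-hand side C1 is adjacent to C6, an atom of a breaking bond, and is itself an atom of C2-C1 and C6-C1, bonds of the new ring. On the right-hand side the group stands on the ring, with C6 between C1 and C5, the carbon that bears the trifluoromethyl group.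

Reaction energies are ranked with their signs, the more negative being the lower, and not ranked at 1.0 kcal/mol or less apart; reactants and products keep the structures optimised at B3LYP-D3(BJ)/def2-SVP, at whichever level their energy is computed; the four reaction energies are electronic energies, computed for the gas phase; either member's reaction energy is a difference between the separate, relaxed molecules of the two sides: right-hand side less left-hand side. At B3LYP/def2-SVP the reaction energy of the 2-furyl member is -52.8 kcal/mol and that of the 2-pyridyl member -51.5 kcal/mol: a difference of 1.3 kcal/mol, and the 2-furyl member lies lower. At B3LYP-D3(BJ)/def2-SVP, -47.2 kcal/mol is computed as the reaction energy of the 2-furyl member, -45.8 kcal/mol as that of the 2-pyridyl member: a difference of 1.4 kcal/mol, and the 2-furyl member lies lower. On paper, the 2-pyridyl member's reaction forwards and the 2-furyl member's backwards add up to an exchange, whose energy is the 2-pyridyl member's reaction energy less the 2-furyl member's. Between B3LYP/def2-SVP and B3LYP-D3(BJ)/def2-SVP the shifts in reaction energy are +5.6 kcal/mol for the 2-furyl member, +5.7 kcal/mol for the 2-pyridyl member; the difference reads +1.3 kcal/mol at B3LYP/def2-SVP and +1.4 kcal/mol at B3LYP-D3(BJ)/def2-SVP and so changes by 0.1 kcal/mol. From 245 reactions of this class 326 pairs were formed and counted: 0.2 kcal/mol is the median size of a difference's change, 5.8 kcal/mol that of a reaction energy's shift; in eight pairs out of ten the change is 0.4 kcal/mol or less; ranking is possible at B3LYP/def2-SVP for 248 pairs: at B3LYP-D3(BJ)/def2-SVP the ranking comes out the same in 236, opposite in none, too close to call in 12; this pair was itself counted. If the pair is a new one of this class, carry the difference at B3LYP/def2-SVP over unchanged; eight times out of ten the difference at B3LYP-D3(BJ)/def2-SVP lies within 0.4 kcal/mol of that; the ranking is kept in 236 of 248 ranked pairs; single reaction energies are shifted at least twice as much, 5.8 kcal/mol against 0.2 kcal/mol in the median; the counts compare one setting with the other and give no verdict on either level. For this pair the rule is off by 0.1 kcal/mol, a miss within the 0.4 kcal/mol that covers eight pairs in ten; and the 2-furyl member keeps the lower reaction energy from B3LYP/def2-SVP to B3LYP-D3(BJ)/def2-SVP.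

How often such an estimate holds was counted on some computed cases of the class; for further cases it may hold less often.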